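A: Start from the drawing, `CC1(C)[N:1](C)[C@@H:3]1C`. It is a ring of three atoms: N1, C3 and a carbon that bears two methyl groups. N1 carries a methyl group. C3 carries a methyl group and the hydrogen H3.

B: So N1 and C3 are direct neighbours in the ring, and H3 stands on one of them. Where does it end up?

A: On the other one. In `CC1(C)[NH+:1](C)[C-:3]1C` the bond C3-H3 breaks and the bond N1-H3 forms. N1 is drawn with a positive formal charge and C3 with a negative one. The ring atoms stay bonded as they were.

B: And the saddle point?

A: There the reacting atoms N1, C3 and H3 form a ring of three atoms. The saddle point and the minima on both sides were optimised at B3LYP-D3(BJ)/def2-SVP. The other levels are single points on these geometries.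

B: Then my questions are these. How high is the barrier at the level of the geometries? What does each other level give for it? How high does the product lie above the reactant? And by how much does each barrier move against the first?

A: One convention before any energy: what follows is electronic energy at B3LYP-D3(BJ)/def2-SVP in the gas phase wherever nothing else is named, with each barrier counted from the minimum at the reactant end of the path. For the hydrogen shift the calculation gives a 79.5 kcal/mol barrier in electronic energy above the minimum at the reactant end of the path at B3LYP-D3(BJ)/def2-SVP in the gas phase.

B: Take away the dispersion term and keep the rest.

A: Then the calculation gives an 80.3 kcal/mol barrier in electronic energy above the minimum at the reactant end of the path at B3LYP/def2-SVP//B3LYP-D3(BJ)/def2-SVP in the gas phase.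

B: Now the two levels with the other basis set.

A: One of them yields a 79.9 kcal/mol barrier in electronic energy above the minimum at the reactant end of the path at M06-2X/def2-TZVP//B3LYP-D3(BJ)/def2-SVP in the gas phase. The other yields a 77.2 kcal/mol barrier in electronic energy above the minimum at the reactant end of the path at ωB97M-V/def2-TZVP//B3LYP-D3(BJ)/def2-SVP in the gas phase.

B: And the product side?

A: Start with the level of the geometries, where the calculation gives a reaction energy in electronic energy between the minima at the two ends of the path at B3LYP-D3(BJ)/def2-SVP in the gas phase that comes to 51.4 kcal/mol. For the version with the dispersion term removed, it gives a reaction energy in electronic energy between the minima at the two ends of the path at B3LYP/def2-SVP//B3LYP-D3(BJ)/def2-SVP in the gas phase that comes to 52.1 kcal/mol. Next comes a reaction energy in electronic energy between the minima at the two ends of the path at M06-2X/def2-TZVP//B3LYP-D3(BJ)/def2-SVP in the gas phase that comes to 50.6 kcal/mol. Then comes a reaction energy in electronic energy between the minima at the two ends of the path at ωB97M-V/def2-TZVP//B3LYP-D3(BJ)/def2-SVP in the gas phase that comes to 50.0 kcal/mol.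

B: Now the shifts in the barrier, in the same order.

A: As for the dispersion term, at B3LYP-D3(BJ)/def2-SVP, in electronic energy, the D3(BJ) dispersion term moves the barrier, counted from the minimum at the reactant end of the path, by 0.8 kcal/mol, which counts as about the same. Set against B3LYP-D3(BJ)/def2-SVP, M06-2X/def2-TZVP//B3LYP-D3(BJ)/def2-SVP moves the barrier, counted from the minimum at the reactant end of the path, by 0.5 kcal/mol, which counts as about the same, both in electronic energy in the gas phase. Set against B3LYP-D3(BJ)/def2-SVP, ωB97M-V/def2-TZVP//B3LYP-D3(BJ)/def2-SVP lowers the barrier, counted from the minimum at the reactant end of the path, by 2.3 kcal/mol, both in electronic energy in the gas phase.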